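`CC(=O)OC[S@:4](=O)[O:1][CH2:8][C:6]#[C:5]C`

We start at the board with the ring of five reacting atoms: S4, O1, C8, C6 and C5. The step as drawn is `CC(=O)OC[S@:4](=O)[O:1][CH2:8][C:6]#[C:5]C>>CC(=O)OC[S:4](=O)([C:5](C)=[C:6]=[CH2:8])=[O:1]`. The step drawn here, read from left to right, is a [2,3] rearrangement of a propargyl sulfinate to an allenyl sulfone.

Let us walk around the reactant. S4 carries O1 by a single bond and a further oxygen by a double bond, and outside the ring it bears a methylene linked through an oxygen to the acetyl group. O1 is tied to C8, a methylene, and C8 is joined to C6. C6 and C5 share a triple bond, and C5 holds a methyl group.

Now the right-hand side. C5-S4 forms and C8-O1 breaks. C6-C8 gains double-bond character, and so does O1-S4. C5-C6, drawn triple on the left, is drawn double on the right.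

What do we ask of the saddle point? How long are the two reacting bonds there? Does O1 take up electrons as it parts from C8? How high is the climb, and where does the step end?

The saddle point has a single imaginary frequency of 335i cm-1 and lengths of 2.38 Å for C5-S4 and 2.00 Å for C8-O1 at the transition state. The two ends of the path have C8-O1 measuring 1.44 Å at the reactant end of the path and C5-S4 measuring 1.82 Å at the product end of the path.

To talk about progress along the path, we fix our terms: by bond order is meant the Wiberg bond order in the IAO basis, by charge the IAO charge, at B3LYP-D3(BJ)/def2-SVP. Which of the two bonds has come further? C5-S4 has made 36% of its change in bond order at the transition state, while C8-O1 has made 58% of its change in bond order. As for the sequence, along the path C5-S4 lags behind C8-O1. Along the path the bonds change in one stage.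

Where between reactant and product do we stand? On average the two forming and breaking bonds stand at 47% of their change in bond order at the transition state, and this is a central transition state.

And the electrons? O1 carries a charge of -0.57 e on O1 at the reactant end of the path and a charge of -0.74 e on O1 at the transition state. S4, its neighbour in the ring, carries a charge of 1.23 e on S4 at the reactant end of the path and a charge of 1.44 e on S4 at the transition state.

Now for the climb, we settle our convention. The level is ωB97M-V/def2-TZVP//B3LYP-D3(BJ)/def2-SVP in the gas phase, the energies are given in electronic energy and a barrier is counted from the reactant at its lowest located minimum, unless something else is named. The calculation gives a barrier that comes to 33.2 kcal/mol above the reactant at its lowest located minimum, in electronic energy at ωB97M-V/def2-TZVP//B3LYP-D3(BJ)/def2-SVP in the gas phase. At the far side of the saddle point we arrive at a reaction energy of -10.4 kcal/mol between the reactant and the product, each at its lowest located minimum, in electronic energy at ωB97M-V/def2-TZVP//B3LYP-D3(BJ)/def2-SVP in the gas phase.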